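Take a look at the two reactants, `C[C:5]1=[C:7](Cl)[C@@H:6]2CC[C@H:1]1[C:9]2=[O:4]` and `C[C:5]1=[C:7](c2ccccc2)[C@@H:6]2CC[C@H:1]1[C:9]2=[O:4]`, and start with what you can read off them. The carbonyl carbon C9 bridges C1 and C6, and it carries O4. C5 bears a methyl group and is double-bonded to C7. C7 is bonded to C6, one of the two bridgeheads, and it carries the group that varies: a chlorine atom in the chloro member, a phenyl ring in the phenyl member.

What has to happen? C1-C9 and C6-C9 break, and C9 leaves with O4 as carbon monoxide. C5-C1 and C6-C7 rise to double bonds, C9-O4 rises to a triple bond, and C7-C5 drops to a single bond. What stays behind is a six-membered ring with two double bonds. You can see that the varied group sits right on a reacting atom, C7, whose ring bonds to C5 and C6 both change order.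

What would you expect from the structures alone? The forecaster reasoned that a phenyl group on C7 would conjugate with the growing diene and extend it. It reasoned that chlorine would give only weak lone-pair donation and would do little for that diene. The forecaster expected the phenyl member to have the lower barrier. It also guessed a definite size for the gap between the two.

Unless something else is named, an energy here is an electronic energy at ωB97M-V/def2-TZVP on geometries from B3LYP-D3(BJ)/def2-SVP in the gas phase, and a barrier is counted from the reactant at its lowest located minimum. The blind forecast that the phenyl member would have the lower barrier does not hold: the barrier in electronic energy above the reactant at its lowest located minimum at ωB97M-V/def2-TZVP//B3LYP-D3(BJ)/def2-SVP in the gas phase for the chloro member, 38.5 kcal/mol, is lower than that for the phenyl member, 39.6 kcal/mol. Going from one member to the other, the barrier in electronic energy above the reactant at its lowest located minimum at ωB97M-V/def2-TZVP//B3LYP-D3(BJ)/def2-SVP in the gas phase of the chloro member lies 1.1 kcal/mol below that of the phenyl member. Now the size of that gap: the blind forecast of 1.5 kcal/mol for the gap by which the phenyl member would lie below the other, both barriers taken in electronic energy above the reactant at its lowest located minimum at ωB97M-V/def2-TZVP//B3LYP-D3(BJ)/def2-SVP in the gas phase, came out 2.6 kcal/mol too large.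

Next, you should open up each transition state. The varied group stands on C7, and C7 is bonded to C6. What, then, does C6-C9 look like? C6-C9 at the transition state of the phenyl member, 2.04 Å, is shorter than that bond at the transition state of the chloro member, 2.09 Å. And across the bridge? C1-C9 at the transition state of the phenyl member, 2.16 Å, is longer than that bond at the transition state of the chloro member, 2.10 Å. Now read each member on its own. C6-C9 at the transition state of the chloro member, 2.09 Å, and C1-C9, 2.10 Å, are about the same. In the other structure, C6-C9 at the transition state of the phenyl member, 2.04 Å, is shorter than C1-C9, 2.16 Å.

Lengths are one view, and bond orders are another. Bond orders are Wiberg bond orders in the IAO basis, at B3LYP-D3(BJ)/def2-SVP. How far has each breaking bond come? The two members are about the same in the share of its change in bond order that C6-C9 has made and the share of its change in bond order that C1-C9 has made, all at the transition state. At the transition state of the chloro member, C1-C9 and C6-C9 are about equally far along, and the transition state is central in both members.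

Where does the step end for you, once carbon monoxide has gone? The reaction energy in electronic energy between the separate, relaxed molecules of the two sides at ωB97M-V/def2-TZVP//B3LYP-D3(BJ)/def2-SVP in the gas phase for the phenyl member, 10.3 kcal/mol, is higher than that for the chloro member, 8.5 kcal/mol.

One last pair of barriers closes the case. The barrier in electronic energy above the reactant at its lowest located minimum at B3LYP-D3(BJ)/def2-SVP in the gas phase for the chloro member, 35.3 kcal/mol, is lower than that for the phenyl member, 36.6 kcal/mol.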